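A three-membered ring with a hydroxyl group next to carbon dioxide. The forecaster thought at once of a ring opening joined to a carboxylation. I follow that thought step by step.

I read the structures. Partner A is `CC1[CH:3](O)[CH:5]1[OH:9]`, which bears H9, C3, C5 and O9, and partner B is `O=[C:4]=[O:6]`, which bears C4 and O6. The whole change is `CC1[CH:3](O)[CH:5]1[OH:9].O=[C:4]=[O:6]>>CC([CH:3](O)[C:4](=O)[OH:6])[CH:5]=[O:9]`. C3-C5 breaks, and that opens the ring. C3-C4 forms. O9-H9 breaks. O6-H9 forms. The atoms H9, O9, C5, C3, C4 and O6 make a ring of six at the transition state. C5 ends as an aldehyde carbon. C4 ends as the carbon of a carboxylic acid.

Now the forecaster's reasoning on the barrier. The forecaster reasoned that carbon dioxide would be a reluctant acceptor of a new carbon-carbon bond. It reasoned that the linear molecule would have to bend and polarize, and that this would cost energy. Against that cost, the forecaster argued that the opening of the small ring would give energy back. It thought that the hydroxyl group on C3 and the methyl group would steady the charge building up at C3 and C5. The change of the hydroxyl-bearing C5 into a carbonyl carbon was expected to help as well. The forecaster concluded that these two sides would offset each other in part.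

Then the proton. The forecaster reasoned that bond formation to carbon dioxide would be slow to develop. It thought that O9 would keep H9 until carbon dioxide had started to bend at C4. The proton was expected to sit nearer to its old oxygen, and the contact to O6 was expected to be the longer one. For the overall geometry the forecaster pictured a transition state midway between the two ends.

I commit to that and turn to the calculation. Geometry comes before energy. At the saddle point the calculation gives 1.96 Å for C3-C4 and 1.42 Å for O6-H9 and 1.98 Å for C3-C5 and 1.06 Å for O9-H9 at the transition state. I need words for bond change, and the bond orders are of Wiberg's kind, in the IAO basis and the charges are IAO charges. For the proton's two bonds the calculation gives O9-H9 with a bond order of 0.60 at the transition state and O6-H9 with a bond order of 0.25. Over the whole set, on average the four forming and breaking bonds stand at 46% of their change in bond order. As for the shape of the path, the path has a single stage.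

Now the energy. A convention is needed: barriers are counted from the separated molecules; unless something else is named they are given in electronic energy, in the gas phase, at B3LYP-D3(BJ)/def2-SVP. The calculation gives a barrier of 24.5 kcal/mol in electronic energy above the separated molecules at B3LYP-D3(BJ)/def2-SVP in the gas phase. What does bending cost? The calculation gives 36.9 kcal/mol of electronic energy to distort partner B into its transition-state shape at B3LYP-D3(BJ)/def2-SVP in the gas phase. For the other molecule it gives 45.0 kcal/mol of electronic energy to distort partner A into its transition-state shape at B3LYP-D3(BJ)/def2-SVP in the gas phase. Against these stands an electronic interaction energy of -57.3 kcal/mol between the two distorted partners at the transition state at B3LYP-D3(BJ)/def2-SVP in the gas phase.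

Item by item, then. On the barrier: the blind forecast of 38.0 kcal/mol for the barrier in electronic energy above the separated molecules at B3LYP-D3(BJ)/def2-SVP in the gas phase came out 13.5 kcal/mol too high. On the old bond of the proton: the blind forecast of 1.13 Å for O9-H9 at the transition state came out 0.07 Å too long, which counts as a hit. On its new bond: the forecast of 1.32 Å for O6-H9 came out 0.10 Å too short, which counts as a hit. On the place of the saddle point: the blind forecast that the transition state would be central holds: the transition state is central. B3LYP-D3(BJ)/def2-SVP puts this step's barrier too low: on the same geometries ωB97M-V/def2-TZVP gives 33.9 kcal/mol.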